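`N#Cc1ccc([C@@H:6]2[CH2:5][C:3](=O)[O:8]2)cc1`

Two bonds have to break, C5-C3 and C6-O8, and two have to rise to a double bond, C5-C6 and O8-C3, in this reaction: `N#Cc1ccc([C@@H:6]2[CH2:5][C:3](=O)[O:8]2)cc1>>N#Cc1ccc([CH:6]=[CH2:5])cc1.O=[C:3]=[O:8]`. The step drawn here, read from left to right, is a loss of carbon dioxide from a beta-lactone ([2+2] cycloreversion to an alkene).

What are you looking at on the left? The reactant, `N#Cc1ccc([C@@H:6]2[CH2:5][C:3](=O)[O:8]2)cc1`, is a single molecule with a four-membered ring built from C6, C5, C3 and O8. Walk round that ring with me. C6 carries one hydrogen and a benzene ring, and it is a stereocentre as drawn. C5 is a methylene group bonded to C6 and to C3. C3 is the carbonyl carbon: it holds a doubly bonded oxygen that has no label, and it is bonded to O8, the ring oxygen, which is also bonded to C6.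

What sits on the benzene ring? A cyano group, para to C6. Every bond of the cyano group and of the benzene ring is drawn the same on both sides of the arrow. And what do C5 and C3 carry beyond the ring? C5 has its two hydrogens and C3 has its carbonyl oxygen, so the one carbon substituent on the four-membered ring stands on C6.

Now the right-hand side, where you find two molecules. In `N#Cc1ccc([CH:6]=[CH2:5])cc1` the new double bond joins C5 and C6: C6 bears one hydrogen and the benzene ring and is a stereocentre no longer, and C5 is a terminal methylene end. In `O=[C:3]=[O:8]`, C3 now bears O8 and the unlabelled oxygen, each by a double bond.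

Electronic energies in the gas phase, barriers from the reactant at its lowest located minimum; both levels on geometries from B3LYP-D3(BJ)/def2-SVP. The barrier of this step: 41.9 kcal/mol at M06-2X/def2-TZVP; 41.2 kcal/mol at ωB97M-V/def2-TZVP; the move, -0.7 kcal/mol. The 166 steps of its class computed alike show -0.6 kcal/mol in the median for that change, eight of ten between -1.2 kcal/mol and 0.0 kcal/mol: this step lies inside that span. The barrier at M06-2X/def2-TZVP with the class's median added came within 0.6 kcal/mol of the barrier at ωB97M-V/def2-TZVP in eight of ten or more of these steps: allow for as much on a next step of the class. For this step the sum is 41.3 kcal/mol and the barrier at ωB97M-V/def2-TZVP 41.2 kcal/mol: 0.1 kcal/mol apart, within the allowance.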